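`O[C@H]1[C@@H]2[N:4]3[C@H:1]1[CH2:6][C@H:9]23`

A ring of four atoms, C1, C6, C9 and N4, is where the bonds change at the saddle point of this step: `O[C@H]1[C@@H]2[N:4]3[C@H:1]1[CH2:6][C@H:9]23>>O[C@@H]([C@@H]1[N:4]=[CH:9]1)[CH:1]=[CH2:6]`. The steps classed with this one are steps that start from one molecule, taken from two public data sets and computed anew; they share one pattern of bonds with it: a carbon-carbon bond breaks, a carbon-nitrogen bond breaks, a carbon-carbon single bond becomes a double bond and a carbon-nitrogen single bond becomes a double bond. The sorting looks at the changing bonds and at which of them share an atom, at nothing beyond in the molecule; the members hold up to 9 non-hydrogen atoms. The starting material is a saturated cage of five carbons and one nitrogen, with a hydroxyl group on one of the carbons, the carbinol carbon. N4 carries three carbons and no hydrogen: C1, C9 and a third ring carbon. That third carbon closes a three-membered ring with N4 and C9, and it is also bonded to the carbinol carbon. C1 carries one hydrogen and is bonded to the carbinol carbon as well. C6 is a methylene bridging C1 and C9, and C9 carries one hydrogen. C9-C6 breaks and C1-N4 breaks. C6-C1 rises to a double bond, and C9-N4 rises to a double bond. New in the product are a vinyl group on the carbinol carbon, with C1 bearing one hydrogen and C6 bearing two at the chain end, and a carbon-nitrogen double bond inside the three-membered ring, where N4 is bonded to C9 and the third carbon. One level throughout, B3LYP-D3(BJ)/def2-SVP, gas phase, geometries and harmonic frequencies included; in this class one molecule passes through the saddle point; each barrier is taken from the minimum at the reactant end of the path. To the electronic barrier is added the change in zero-point energy, the energy that a molecule's vibrations keep even at absolute zero. In electronic energy the barrier is 78.0 kcal/mol, with zero-point energy 74.1 kcal/mol: this step's correction comes to -3.9 kcal/mol. -3.1 kcal/mol is the median correction over 77 of the class's steps, and -3.9 kcal/mol to -1.9 kcal/mol holds four in five of them; the step told here lies at the lower end of that range. On a further step of the class take 3.1 kcal/mol off the electronic barrier and keep a margin of 1.2 kcal/mol: that held in at least four of five counted steps. Here: 74.9 kcal/mol with the median correction, 74.1 kcal/mol by the calculation: 0.8 kcal/mol apart, inside the margin.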